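The bonds to make and break can be read straight from the scheme: `[CH:7]#[N+:8][CH2-:2].C[N:3](C)/[CH:9]=[CH:1]/C=O>>C[N:3](C)[C@H:9]1[CH2:2][N:8]=[CH:7][C@@H:1]1C=O`. The step drawn here, read from left to right, is a 1,3-dipolar cycloaddition of a nitrile ylide to an alkene. C7-C1 and C2-C9 are the two bonds to make, both between carbons. Every atom of both molecules ends up in the product, and no bond breaks outright. The C1-C9 double bond drops to a single bond.

The nitrile ylide `[CH:7]#[N+:8][CH2-:2]` is a chain of three heavy atoms: C7, N8 and C2. C7 carries one hydrogen and is tied to N8 by a triple bond as drawn. N8 carries the formal plus charge and has no hydrogen. C2 is a methylene end with the formal minus charge, joined to N8 by a single bond. The two ends of the chain, C7 and C2, are the carbons that take up the new bonds.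

The alkene `C[N:3](C)/[CH:9]=[CH:1]/C=O` has no formal charges. C9 carries one hydrogen and the dimethylamino group, attached through N3. C1 carries one hydrogen and the formyl group. As drawn, these two groups stand trans on the C1-C9 double bond. The labels fix the pairing of the ends: C7 joins the carbon with the formyl group, and the methylene carbon C2 joins the carbon with the dimethylamino group.

The product is a five-membered ring of four carbons and one nitrogen, with no formal charges left. N8 is an imine nitrogen in that ring, doubly bonded to C7, and C1 and C9 are stereocentres with their configurations drawn.

The geometries come from B3LYP-D3(BJ)/def2-SVP; the barriers, electronic energies in the gas phase, count from the separated molecules. 10.8 kcal/mol at M06-2X/def2-TZVP, 10.5 kcal/mol at ωB97M-V/def2-TZVP: this step's barrier moves by -0.3 kcal/mol between the two. The class's own record, 102 steps computed alike: a median move of -0.2 kcal/mol, eight of ten from -0.5 kcal/mol to +0.1 kcal/mol: this step lies inside that span. The class's median move, -0.2 kcal/mol, is small: what counts on a next step of this class computed alike is the allowance: the barrier at M06-2X/def2-TZVP with the median added came within 0.3 kcal/mol of the barrier at ωB97M-V/def2-TZVP in eight of ten or more of these steps. Tried on this step: 10.6 kcal/mol expected, 10.5 kcal/mol found at ωB97M-V/def2-TZVP: off by 0.1 kcal/mol, inside the allowance.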